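Bonds to make in `O=Cc1ccc([C:9]#[N+:3][S-:4])cc1.Br[C:2]#[CH:7]>>O=Cc1ccc(-[c:9]2[n:3][s:4][cH:7][c:2]2Br)cc1`: C9-C2 and S4-C7, with none drawn as broken.

As drawn, from left to right, this step is a 1,3-dipolar cycloaddition of a nitrile sulfide to an alkyne.

The left side holds two molecules. One is a benzene ring with an aldehyde group on one carbon and, para to it, the nitrile sulfide unit: C9 is bonded to the ring and triple-bonded to N3, and N3 is singly bonded to S4. Formal charges as drawn: plus on N3, minus on S4. The other molecule is bromoacetylene, where C2 carries the bromine, C7 carries the hydrogen, and C2-C7 is the triple bond.

The right side is one molecule with no formal charges. Its new ring is five-membered, with three carbons, one nitrogen and one sulfur, an isothiazole. Each new bond joins one end of the nitrile sulfide unit to one end of the alkyne: the bromine-bearing C2 bonds to C9, which carries the aryl group, and the hydrogen-bearing C7 bonds to S4. C9-N3 and C2-C7, both triple on the left, are drawn as ring bonds of the isothiazole on the right.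

By reaction energy is meant the difference between the separate, relaxed molecules of the two sides; all energies are electronic energies in the gas phase; one set of geometries, optimised at B3LYP-D3(BJ)/def2-SVP, serves both levels.

At B3LYP-D3(BJ)/def2-SVP this step's reaction energy is -83.6 kcal/mol; at ωB97M-V/def2-TZVP it is -91.4 kcal/mol: the reaction energy shifts by -7.8 kcal/mol.

Among the 396 steps counted for this class, shifts run from -8.3 kcal/mol to -4.7 kcal/mol in eight cases of ten, with a median of -6.5 kcal/mol; this step is among those counted and lies inside that span.

Given a further step of the class, take 6.5 kcal/mol off its reaction energy at B3LYP-D3(BJ)/def2-SVP to estimate the one at ωB97M-V/def2-TZVP, allowing 1.8 kcal/mol (how far that span reaches from its median); that margin is on the change of level alone.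

Applied to this step, the rule turns -83.6 kcal/mol into -90.1 kcal/mol (less 6.5 kcal/mol), against -91.4 kcal/mol at ωB97M-V/def2-TZVP; the two values lie 1.3 kcal/mol apart, inside the margin.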